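`C/[N:9]=[CH:1]/[N-:2][N+:6]#[C:5]c1cc(F)cc(F)c1`

A methyl group sits on N9 and a phenyl ring with fluorine on both meta positions sits on C5 in the step drawn as `C/[N:9]=[CH:1]/[N-:2][N+:6]#[C:5]c1cc(F)cc(F)c1>>C[n:9]1[cH:1][n:2][n:6][c:5]1-c1cc(F)cc(F)c1`. As drawn, from left to right, this step is a ring closure of an N-imidoyl nitrile imine to a 4H-1,2,4-triazole. The reactant is an open chain of five atoms between the methyl group and the aryl ring, running N9, C1, N2, N6, C5. N9 has a double bond to C1 and the methyl group as its other partner. C1 carries one hydrogen and stands between N9 and N2. N2 bears a formal negative charge and its neighbour N6 a formal positive charge. C5, at the other end of the chain, has a triple bond to N6 and the aryl ring as its other partner. The product is an uncharged five-membered ring of three nitrogen atoms and two carbon atoms. The bond C5-N9 forms, joining the two ends of the chain, and N9 is then bonded to three carbon atoms. In the product written with localised bonds, C1-N9 drops to a single bond, N2-C1 rises to a double bond, and C5-N6, triple in the reactant, is a double bond. Every barrier is taken from the reactant at its lowest located minimum; barriers are told in electronic energy, at B3LYP-D3(BJ)/def2-SVP; nothing was optimised in a solvent model: the gas-phase geometries are kept, and the energy in such a model is computed on them as they are. From the gas phase to a conductor-like polarizable continuum model of acetonitrile this step's barrier goes from 5.9 kcal/mol to 6.1 kcal/mol, and the shift is +0.2 kcal/mol. Taking the 65 counted steps of the class together, the median of the shifts is +0.9 kcal/mol, and +0.1 kcal/mol to +1.4 kcal/mol is the span of eight in ten; this step does not belong to those counted and lies within that span. If a further step of this class is in question, the barrier in the conductor-like model of acetonitrile is estimated as the one in the gas phase plus 0.9 kcal/mol, in most cases within 0.8 kcal/mol, the farthest that the span runs from its median; no error of a continuum model is in that margin, only the spread of the shift; at 0.8 kcal/mol the margin is over half of the median's 0.9 kcal/mol: the rule says which way the barrier shifts rather than how far. With this step's own numbers the rule reads 5.9 kcal/mol plus 0.9 kcal/mol, or 6.8 kcal/mol; computed in the conductor-like model of acetonitrile, the barrier is 6.1 kcal/mol, so that 0.7 kcal/mol lies between the two, inside the margin; the barrier in the gas phase, left as it is, lies 0.2 kcal/mol from the value computed in the conductor-like model of acetonitrile: nearer than the rule's estimate.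

How often such an estimate holds was counted on some computed cases of the class; for further cases it may hold less often.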